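Five reacting atoms form the ring at the saddle point of this step, `COC(=O)[C:2](C(=O)OC)=[S+:4][O-:5].C[C:3]#[C:9]Br>>COC(=O)[C:2]1(C(=O)OC)[S:4][O:5][C:9](Br)=[C:3]1C`: C2, S4 and O5 come from one molecule, C3 and C9 from the other.

As drawn, from left to right, this step is a 1,3-dipolar cycloaddition of a sulfine (a thiocarbonyl oxide) to an alkyne.

What do the drawn structures give away? In `COC(=O)[C:2](=[S+:4][O-:5])C(=O)OC`, C2 carries two ester groups and a double bond to S4. S4 bears a positive formal charge, and O5, bonded to it, bears a negative one. In `C[C:3]#[C:9]Br`, a triple bond joins C3, which carries the methyl group, to C9, which carries the bromine.

Which bonds change? Two bonds form, C2-C3 and O5-C9. Reading round the product, C2 is joined to C3, C3 to C9, C9 to O5, O5 to S4 and S4 to C2, so a ring closes. C2-S4 drops to a single bond, and C3-C9 is drawn as a double bond. S4 and O5 carry no formal charge in the product.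

Where was the saddle point found? The saddle point and the minima on both sides were optimised at B3LYP-D3(BJ)/def2-SVP, and every other level is a single point on those geometries. Two questions stay open. How high is the barrier to this ring closure, and by how much does the number differ from level to level?

Unless something else is named, an energy here is an electronic energy at B3LYP-D3(BJ)/def2-SVP in the gas phase and a barrier is counted from the separated molecules.

What does each change of level do? Start with the two levels that share their basis set with the geometry's own level. For the first of these, set against B3LYP-D3(BJ)/def2-SVP, PBE0-D3(BJ)/def2-SVP//B3LYP-D3(BJ)/def2-SVP moves the barrier, counted from the separated molecules, by 0.3 kcal/mol: the two values count as about the same; both barriers are in electronic energy in the gas phase. For the second, set against B3LYP-D3(BJ)/def2-SVP, ωB97X-D/def2-SVP//B3LYP-D3(BJ)/def2-SVP raises the barrier, counted from the separated molecules, by 6.9 kcal/mol; both barriers are in electronic energy in the gas phase. The next level keeps the functional of that second one and changes the basis set: set against B3LYP-D3(BJ)/def2-SVP, ωB97X-D/def2-TZVP//B3LYP-D3(BJ)/def2-SVP raises the barrier, counted from the separated molecules, by 16.0 kcal/mol; both barriers are in electronic energy in the gas phase. The remaining level differs from the geometry's own in both functional and basis set: set against B3LYP-D3(BJ)/def2-SVP, M06-2X/6-31G(d)//B3LYP-D3(BJ)/def2-SVP raises the barrier, counted from the separated molecules, by 3.9 kcal/mol; both barriers are in electronic energy in the gas phase.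

What, then, are the barriers themselves? The reference calculation assigns this ring closure a barrier that comes to 12.5 kcal/mol in electronic energy above the separated molecules at B3LYP-D3(BJ)/def2-SVP in the gas phase. Taking the levels in the same sequence, the first single point yields a barrier that comes to 12.8 kcal/mol in electronic energy above the separated molecules at PBE0-D3(BJ)/def2-SVP//B3LYP-D3(BJ)/def2-SVP in the gas phase. Next comes a barrier that comes to 19.4 kcal/mol in electronic energy above the separated molecules at ωB97X-D/def2-SVP//B3LYP-D3(BJ)/def2-SVP in the gas phase. The change of basis set brings a barrier that comes to 28.5 kcal/mol in electronic energy above the separated molecules at ωB97X-D/def2-TZVP//B3LYP-D3(BJ)/def2-SVP in the gas phase. The remaining single point yields a barrier that comes to 16.4 kcal/mol in electronic energy above the separated molecules at M06-2X/6-31G(d)//B3LYP-D3(BJ)/def2-SVP in the gas phase.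

Where does the product lie relative to the two starting molecules? The reference calculation has a reaction energy that comes to -66.1 kcal/mol in electronic energy between the separate, relaxed molecules of the two sides at B3LYP-D3(BJ)/def2-SVP in the gas phase. The sequence continues with a reaction energy that comes to -73.0 kcal/mol in electronic energy between the separate, relaxed molecules of the two sides at PBE0-D3(BJ)/def2-SVP//B3LYP-D3(BJ)/def2-SVP in the gas phase. Next stands a reaction energy that comes to -69.8 kcal/mol in electronic energy between the separate, relaxed molecules of the two sides at ωB97X-D/def2-SVP//B3LYP-D3(BJ)/def2-SVP in the gas phase. The change of basis set brings a reaction energy that comes to -51.6 kcal/mol in electronic energy between the separate, relaxed molecules of the two sides at ωB97X-D/def2-TZVP//B3LYP-D3(BJ)/def2-SVP in the gas phase. The remaining single point yields a reaction energy that comes to -71.0 kcal/mol in electronic energy between the separate, relaxed molecules of the two sides at M06-2X/6-31G(d)//B3LYP-D3(BJ)/def2-SVP in the gas phase.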